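What sits on the reacting atoms? In `COC(=O)[C:6]1=[C:9]([N+](=O)[O-])[C@H:5]2O[C@@H:1]1[CH:3]=[CH:4]2>>COC(=O)[C:6]#[C:9][N+](=O)[O-].o1[cH:5][cH:4][cH:3][cH:1]1`, C6 carries the ester group and its double-bonded neighbour C9 carries the nitro group. C1 and C5 are both bonded to the bridging oxygen, and C3 and C4 make up the other double bond of the bicycle.

The step drawn here, read from left to right, is a retro-Diels-Alder loss of an alkyne from a 7-oxanorbornadiene to a furan.

What has to change? C5-C9 breaks and C1-C6 breaks. C6-C9 rises to a triple bond, C5-C4 and C3-C1 rise to double bonds, and C4-C3 drops to a single bond.

What could be foreseen from these structures alone? The forecaster reasoned that regaining the furan ring would make this cycloreversion comparatively easy. For the whole step, the forecaster reasoned that two sigma bonds would be traded for one extra pi bond and the furan ring. It thought the influence of the nitro and ester groups on the reaction energy would roughly cancel. It expected the fragmentation to cost energy on balance.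

How high is the saddle point, then? One convention has to come first: energies are given in electronic energy at ωB97M-V/def2-TZVP//B3LYP-D3(BJ)/def2-SVP in the gas phase, unless something else is named, and a barrier is counted from the reactant at its lowest located minimum. The calculation finds a 43.2 kcal/mol barrier in electronic energy above the reactant at its lowest located minimum at ωB97M-V/def2-TZVP//B3LYP-D3(BJ)/def2-SVP in the gas phase. The blind forecast of 25.0 kcal/mol for the barrier in electronic energy above the reactant at its lowest located minimum at ωB97M-V/def2-TZVP//B3LYP-D3(BJ)/def2-SVP in the gas phase was 18.2 kcal/mol too low.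

Is that bare figure the one to quote? The first correction gives a 40.7 kcal/mol barrier in electronic energy with zero-point energy above the reactant at its lowest located minimum at ωB97M-V/def2-TZVP//B3LYP-D3(BJ)/def2-SVP in the gas phase. Next comes a 41.4 kcal/mol barrier in enthalpy above the reactant at its lowest located minimum at ωB97M-V/def2-TZVP//B3LYP-D3(BJ)/def2-SVP in the gas phase. Beyond that stands a 39.4 kcal/mol barrier in free energy (harmonic, 1 atm) above the reactant at its lowest located minimum at ωB97M-V/def2-TZVP//B3LYP-D3(BJ)/def2-SVP in the gas phase.

What about the softest vibrations? The treatment of low modes after Grimme places each vibration's entropy between that of a harmonic oscillator and that of a free rotor, closer to the rotor the softer the vibration, while zero-point energy and enthalpy stay harmonic. That treatment yields a 39.8 kcal/mol barrier in free energy (low modes after Grimme, 1 atm) above the reactant at its lowest located minimum at ωB97M-V/def2-TZVP//B3LYP-D3(BJ)/def2-SVP in the gas phase.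

One question remains on this side: what does the standard state do? With harmonic modes the answer is a 39.4 kcal/mol barrier in free energy (harmonic, 1 M) above the reactant at its lowest located minimum at ωB97M-V/def2-TZVP//B3LYP-D3(BJ)/def2-SVP in the gas phase. With the low-mode treatment the answer is a 39.8 kcal/mol barrier in free energy (low modes after Grimme, 1 M) above the reactant at its lowest located minimum at ωB97M-V/def2-TZVP//B3LYP-D3(BJ)/def2-SVP in the gas phase.

Does the height depend on the method? With the saddle point and the minima on both sides kept as optimised at B3LYP-D3(BJ)/def2-SVP, the barrier in electronic energy above the reactant at its lowest located minimum in the gas phase comes to 34.8 kcal/mol at B3LYP-D3(BJ)/def2-SVP, 41.2 kcal/mol at M06-2X/6-31G(d), 42.1 kcal/mol at ωB97X-D/6-311+G(d,p) and 43.2 kcal/mol at ωB97M-V/def2-TZVP.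

How big is the step away from the geometry's own level? Set against B3LYP-D3(BJ)/def2-SVP, M06-2X/6-31G(d)//B3LYP-D3(BJ)/def2-SVP raises the barrier, counted from the reactant at its lowest located minimum, by 6.4 kcal/mol, both in electronic energy in the gas phase. In the same comparison, set against B3LYP-D3(BJ)/def2-SVP, ωB97X-D/6-311+G(d,p)//B3LYP-D3(BJ)/def2-SVP raises the barrier, counted from the reactant at its lowest located minimum, by 7.3 kcal/mol, both in electronic energy in the gas phase.

Where does the step lead? The path has a reaction energy in electronic energy between the minima at the two ends of the path at B3LYP-D3(BJ)/def2-SVP in the gas phase that comes to 23.4 kcal/mol. The same path also has a reaction energy in electronic energy between the minima at the two ends of the path at ωB97M-V/def2-TZVP//B3LYP-D3(BJ)/def2-SVP in the gas phase that comes to 29.1 kcal/mol. Full separation brings a reaction energy in electronic energy between the separate, relaxed molecules of the two sides at ωB97M-V/def2-TZVP//B3LYP-D3(BJ)/def2-SVP in the gas phase that comes to 33.9 kcal/mol. The blind forecast of 6.0 kcal/mol for the reaction energy in electronic energy between the separate, relaxed molecules of the two sides at ωB97M-V/def2-TZVP//B3LYP-D3(BJ)/def2-SVP in the gas phase was 27.9 kcal/mol too low.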